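`CC(=O)[N-:8]/[N+:2](C)=[N:3]/C.C/[CH:4]=[CH:1]/C>>CC(=O)[N:8]1[N:2](C)[N:3](C)[C@@H:4](C)[C@@H:1]1C`

`CC(=O)[N-:8]/[N+:2](C)=[N:3]/C.CO/[CH:1]=[CH:4]/C>>CO[C@@H:1]1[N:8](C(C)=O)[N:2](C)[N:3](C)[C@H:4]1C`

Each of the two reactions drawn here, read from left to right, is a 1,3-dipolar cycloaddition of an azimine to an alkene.

The methyl member and the methoxy member start from the same nitrogen partner, a chain of three nitrogens. N8 carries an acetyl group and the formal negative charge, N2 in the middle carries a methyl group and the formal positive charge, and N3 carries a methyl group and is double-bonded to N2. The other partner in each reaction is a trans alkene with its double bond between C1 and C4, and C4 bears a methyl group in both. The bond work is the same too. N3-C4 forms and N8-C1 forms, so the two ends of the nitrogen chain are tied to the two alkene carbons. N3-N2 drops to a single bond, and C4-C1 drops to a single bond. No atom or group leaves. The one thing changed is the group on C1: a methyl group in the methyl member, a methoxy group in the methoxy member. That group sits directly on an atom that gains a bond. Each product is a neutral saturated ring of five atoms, three nitrogens and two carbons, running N8, N2, N3, C4, C1. The acetyl group stays on N8, the methyl groups stay on N2, N3 and C4, and C1 keeps its methyl or methoxy group.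

Every barrier below is an electronic energy in the gas phase; gaps of 1.0 kcal/mol or less are left uncalled; no structure is optimised anew for either level: the geometries are those of B3LYP-D3(BJ)/def2-SVP; a barrier means, for both members, the height above the separated molecules.

For the methyl member the barrier at M06-2X/def2-TZVP is 12.3 kcal/mol, for the methoxy member it is 8.1 kcal/mol; the gap is 4.2 kcal/mol, and the lower barrier is the methoxy member's.

At ωB97M-V/def2-TZVP one finds a barrier of 11.0 kcal/mol for the methyl member and of 6.7 kcal/mol for the methoxy member; the gap is 4.3 kcal/mol, and the lower barrier is the methoxy member's.

The barriers move by -1.3 kcal/mol for the methyl member and by -1.4 kcal/mol for the methoxy member between M06-2X/def2-TZVP and ωB97M-V/def2-TZVP; the gap between the two, counted as the methoxy member's barrier less the methyl member's, changes from -4.2 kcal/mol to -4.3 kcal/mol, by 0.1 kcal/mol.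

Over 210 counted pairs, made of 168 reactions of this class, barriers move by 0.5 kcal/mol in the median, gaps by 0.2 kcal/mol, each taken without its sign; in eight of ten pairs the gap moves by 0.5 kcal/mol at most; taken over the 139 pairs whose gap is called at M06-2X/def2-TZVP: the same order at ωB97M-V/def2-TZVP in 128, the other order in none, too close to call in 11; this pair is among those counted.

With a further pair of the class in view, the gap at ωB97M-V/def2-TZVP is usually found within 0.5 kcal/mol of the gap at M06-2X/def2-TZVP; a single barrier is another matter: its median move, 0.5 kcal/mol, is at least twice the gap's, 0.2 kcal/mol; the 0.5 kcal/mol comes from the spread of the gaps' moves and says nothing of the error of either level.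

With 0.1 kcal/mol, the move of this pair's gap lies within the allowance of 0.5 kcal/mol; the pair's order holds: the methoxy member has the lower barrier at M06-2X/def2-TZVP and at ωB97M-V/def2-TZVP.

How often such an estimate holds was counted on some computed cases of the class; for further cases it may hold less often.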